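At the reactant end of the path, before any bond has started to change, stands the tetrazole on the left of this reaction: `C[c:9]1[n:3][n:6][n:8](-c2ccccc2Cl)[n:4]1>>C[C:9]#[N+:4][N-:8]c1ccccc1Cl.[N:3]#[N:6]`. The step drawn here, read from left to right, is a loss of dinitrogen from a 2,5-disubstituted tetrazole to a nitrile imine.

What is the reactant, atom by atom? It is `C[c:9]1[n:3][n:6][n:8](-c2ccccc2Cl)[n:4]1`, a neutral molecule built on a five-membered ring of one carbon and four nitrogens. Going round the ring, C9 is bonded to N3, N3 to N6, N6 to N8, N8 to N4, and N4 back to C9. C9 is the one carbon of the ring, and the other four ring atoms are nitrogen.

What do these atoms carry? C9 bears a methyl group. N8 bears a phenyl ring with a chlorine on the ortho carbon, the ring carbon next to the one bonded to N8. N3, N6 and N4 bear no substituent. The two substituted ring atoms, C9 and N8, are therefore separated on one side by N4 alone and on the other side by the pair N3 and N6.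

Which bonds break? Two ring bonds break in the same step: C9-N3 and N8-N6. These are the two bonds that tie the pair N3 and N6 to the rest of the ring. With both gone, N3 and N6 leave as dinitrogen, `[N:3]#[N:6]`, and N6-N3 is drawn there as a triple bond.

What remains of the ring? The other three ring atoms stay linked as an open chain, the nitrile imine `C[C:9]#[N+:4][N-:8]c1ccccc1Cl`. The chain runs from C9 through N4 to N8. C9-N4 is drawn as a triple bond in this product, N4 carries a formal positive charge and N8 a formal negative charge. The methyl group stays on C9 and the chlorophenyl group stays on N8, and neither group holds one of the bonds that change. Every ring atom is now placed: N3 and N6 in dinitrogen, and C9, N4 and N8 in the chain.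

How far along the path do the two breaking bonds stand at the saddle point, and where does this step stand among the others of its class?

Counted from the minimum at the reactant end of the path, the energies are electronic, at B3LYP-D3(BJ)/def2-SVP in the gas phase; how far a bond has come is measured by the share made of its change in Wiberg bond order from end to end of the path. The barrier comes to 35.5 kcal/mol, the reaction energy to +15.2 kcal/mol. The saddle point has C9-N3 at 1.76 Å (bond order 0.55) and N8-N6 at 2.19 Å (bond order 0.30).

The 74 steps of its class, computed alike, have a median of 68% for how far the two breaking bonds have come at the saddle point, and eight of ten lie between 67% and 71%; here it is 68% on the mean: this step lies at that median. Up to a reaction energy of +20.4 kcal/mol, their median, these steps make up the less uphill half, with saddle points at a median of 68%; the other half at 69%: within a point of each other: in this class the two halves do not part; this step is of the less uphill half. Its class beside two others computed alike, in the order of their median reaction energies; each gives that median and the median of how far the bonds have come at the saddle points: an epoxidation of an alkene by a peracid (the Prilezhaev reaction), 120 steps: -52.6 kcal/mol, 28%; a 6 pi electrocyclic ring closure, 174 steps: -22.7 kcal/mol, 40%; this step's class, 74 steps: +20.4 kcal/mol, 68%. A next step of this step's class has 3 points to allow for around the class's median: eight of ten or more of its steps keep within that.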